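How high is the barrier when one aromatic ring has to swing past its neighbour? That one-line question takes us straight to the drawings, and we will read them atom by atom before any figure appears. Coordinates and energies were obtained with OrbMol v2 (a neural network potential). We have a set of molecules to read, and I will walk you through them in turn. In each the step is the passage of two linked aromatic rings through a common plane. Trace the path with a finger as we go: the axis stays in place while one ring swings about it.

Start with `c12c(c[cH:4][c:3](-[c:1]3[o:8]cc(C)[c:2]3[C:6](On3nnc4c3cccc4)=O)[c:5]1O[CH3:7])c(ccc2)CC`, compound P. Here C3-C1 joins a naphthalene, which carries an ethyl group on its far ring, to a furan with a methyl group of its own. From C6 the ester oxygen leads on to a benzotriazole, a long way from the axis. Of the four atoms beside the axis of compound P, C2 bears an acyl carbon, O8 is bare, C5 bears a methoxy group and C4 bears a hydrogen. Going through the plane brings C5 of compound P past O8 and C4 past C2. C2-C6 of compound P turns as well on the way.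

Now take `c1c(OC)c2ncc(C(=O)OCC)c(-c3c[c:13]([c:10](-[c:11]4[cH:9]ccc[c:14]4[O:15]C)[n:12]c3)OC)c2cc1`, compound Q. The bond C11-C10 joins a benzene ring to a pyridine, and that pyridine holds a quinoline on its far side, with an ethyl ester and a methoxy group on the quinoline. Of the four atoms beside the axis of compound Q, C13 bears a methoxy group, N12 is bare, C14 bears a methoxy group and C9 bears a hydrogen. Going through the plane brings C14 of compound Q past N12 and C9 past C13.

Last comes `[c:16]1([O:20]C)ccc(OC)[c:21]([N+]([O-])=O)[c:17]1-[c:18]1[c:19](n2c(c(sc2[n:22]1)C)C)/[CH:23]=N/N=C(N)N`, compound R. The bond C17-C18 joins a benzene ring to a fused pair of imidazole and thiazole rings. The benzene ring holds a further methoxy group on its far edge, the thiazole holds methyl groups, and the chain from C23 runs through nitrogen atoms to a guanidine end. Of the four atoms beside the axis of compound R, C16 bears a methoxy group, C21 bears a nitro group, C19 bears an alkene or imine carbon and N22 is bare. C19-C23 of compound R turns as well on the way. In the flat form of compound R C16 lines up with N22, and C21 with C19.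

How do the barriers rank? Take the numbers in the order the drawings came. Barriers start from the first minimum, in gas-phase electronic energy. The first computation shows a 4.4 kcal/mol barrier for compound P. Each barrier comes from one starting conformer only. The twist about C3-C1 of compound P is about 60° at the outset, 3° at the top and about 55° at the finish. Where C5 of compound P passes O8, the nearest approach is H7···O8 at 2.54 Å. End minus start of compound P comes to 0.2 kcal/mol, and the two count as level.

The second calculation locates a saddle point 9.9 kcal/mol above the start for compound Q. The twist about C11-C10 of compound Q is about 65° at the outset, 0° at the top and about 65° at the finish. Where C14 of compound Q passes N12, the nearest approach is O15···N12 at 2.55 Å. The end minus the start of compound Q comes to 0.7 kcal/mol, and the two count as level. A single saddle point was computed per molecule, and others may exist.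

The third calculation yields a barrier of 17.6 kcal/mol for compound R. At the outset the angle between the two ring planes of compound R is about 75°, at the top 0°, at the finish about 70°. At the top, where C16 of compound R meets N22, O20···N22 is down to 2.50 Å. The potential aims to copy ωB97M-V in def2-TZVPD. The end of compound R lies 1.9 kcal/mol above the start.

From the lowest barrier to the highest the order is compound P, compound Q, compound R. One last habit when you set the drawings side by side: look at the whole structure, with the ester and the chain included. The molecules differ in more than the groups beside the axis.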